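Which bonds change in the step `CC(C)(c1cccc(F)c1)[C:2]#[CH:4].C[S:5][OH:6]>>CC(C)(c1cccc(F)c1)[C:2](=[CH2:4])[S@@:5](C)=[O:6]`, and what barrier does the calculation give for it? C4-H6 and C2-S5 have to be made, and O6-H6 has to be broken. The step drawn here, read from left to right, is a syn addition of a sulfenic acid to an alkyne over five centres, giving the vinyl sulfoxide.

The alkyne `[CH:4]#[C:2]C(C)(C)c1cccc(F)c1` is terminal: C4 carries one hydrogen and is triply bonded to C2. C2 carries no hydrogen; its other neighbour is a quaternary carbon, which bears two methyl groups and a phenyl ring with fluorine in the meta position. The acid `C[S:5][OH:6]` is methanesulfenic acid: S5 carries one methyl group and is singly bonded to O6, and O6 carries H6. Neither molecule bears a formal charge as drawn.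

H6 passes from O6 to C4, the terminal carbon of the alkyne, and S5 binds to C2, the internal carbon beside the quaternary centre. One molecule of each reactant gives one molecule of product, with no atom lost. The product `[CH2:4]=[C:2]([S@@:5](C)=[O:6])C(C)(C)c1cccc(F)c1` has a methylene end at C4, which now bears two hydrogens, the former H6 among them. C4-C2 is a double bond there, where the alkyne had a triple bond. C2 now bears S5, and S5, doubly bonded to O6 as drawn, is a stereocentre with one configuration given.

Gas phase, electronic energies, barriers from the separated molecules; the geometries come from B3LYP-D3(BJ)/def2-SVP. This step's barrier reads 3.5 kcal/mol at B3LYP-D3(BJ)/def2-SVP and 9.6 kcal/mol at ωB97M-V/def2-TZVP, a move by +6.1 kcal/mol. The median move among 338 steps of its class computed alike is +6.1 kcal/mol; eight of ten are found in the span from +5.4 kcal/mol to +6.8 kcal/mol: this step lies inside that span. For a next step of this class computed alike: add the class's median to the barrier at B3LYP-D3(BJ)/def2-SVP and allow for 0.7 kcal/mol: in eight of ten or more of these steps the sum lay that near the barrier at ωB97M-V/def2-TZVP. If nothing is added, this step's barrier at B3LYP-D3(BJ)/def2-SVP is 6.1 kcal/mol off the one at ωB97M-V/def2-TZVP; the sum comes to 9.6 kcal/mol with the median, 0.0 kcal/mol away: within the allowance. This step belongs to the 338 steps counted.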